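`C=CCSc1sc(C(=O)OCC)c2c1[C:4](=[O:5])CCC2.[RuH:3]<-1<-2<-3<-4<-56(<-[cH]7[cH]5[c]4(C)[cH]1[cH]3[c]27C(C)C)<-[NH2:1]CC[N]6S(C)(=O)=O`

The thiophene ring, with its ester and its allyl sulfide, stays the same on both sides of the step, and the ring ligand stays on the ruthenium. You asked what happens to the ketone at C4 when it meets this ruthenium hydride, and here are the two partners: `C=CCSc1sc(C(=O)OCC)c2c1[C:4](=[O:5])CCC2.[RuH:3]<-1<-2<-3<-4<-56(<-[cH]7[cH]5[c]4(C)[cH]1[cH]3[c]27C(C)C)<-[NH2:1]CC[N]6S(C)(=O)=O>>C=CCSc1sc(C(=O)OCC)c2c1[C@@H:4]([OH:5])CCC2.[Ru:3]<-1<-2<-3<-4<-56([NH:1]CC[N]6S(=O)(=O)C)<-[c]6(C(C)C)[cH]5[cH]1[c]2(C)[cH]4[cH]63`. The step is a transfer of two hydrogens, one from ruthenium and one from nitrogen, to a carbonyl group. The ligands of Ru3 at the start include cymene and a mesylated ethylenediamine, with H3 held on Ru3 and H1 held on N1. The neural network potential OrbMol v2 gave both geometries and energies. As the drawing has it, C4-H3 and O5-H1 form while Ru3-H3 and N1-H1 break. The two drawn molecules make up a single complex at the start and at the end. The aromatic ring on C4 points away from the ring ligand of Ru3, and the opposite arrangement was not computed.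

The forecaster had the drawing, the kind of step, the method and a note on the starting form, and no number. The forecaster pictured H3 passing to C4 while H1 crossed from N1 to O5 through a ring, with the hydride leading and the proton following late in one concerted move. It reasoned that the mesyl group on the other nitrogen drew electron density from the metal, which made H3 somewhat less hydridic but made N1-H1 more acidic and helped the metal left behind. It judged the ketone at C4 a weak target, as the sulfur-bearing thiophene donated into it and the distant ester only partly offset this, and it expected the lost conjugation to penalise the product side. It added a little to the barrier for the missing contact between the ring ligand and the aromatic ring, and more for a hydrogen-bonded complex at the start. It expected the product, an unsaturated amido complex probably held to the alcohol by a hydrogen bond, to lie mildly uphill in the gas phase, with the metal-hydride and conjugation losses outweighing the new carbon-hydrogen and oxygen-hydrogen bonds. It reasoned that an uphill step pointed to a fairly advanced saddle point, yet it held that the metal kept a strong grip on H3, and it placed both C4-H3 and Ru3-H3 only modestly stretched.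

Now the findings. OrbMol v2 imitates ωB97M-V/def2-TZVPD; a small network taught at this level on similar steps corrected the electronic energies. Zero-point energy is missing from the electronic energies, and a hydrogen moves in this step. Gas-phase electronic energy is meant, counted from the starting form. The step has to cross a 25.6 kcal/mol barrier. The barrier is counted from a single arrangement and conformer of the partners, and a lower one is not ruled out. On the barrier the forecaster named 11.0 kcal/mol, which is 14.6 kcal/mol too low. The end lies 9.7 kcal/mol above the start. The guess for end minus start, 5.0 kcal/mol, ended up 4.7 kcal/mol too low. Take H3. At the saddle point C4-H3 comes to 1.21 Å. The guess for C4-H3 in the transition state, 1.52 Å, lay 0.31 Å too long. Ru3-H3 is 2.03 Å in the transition state. On Ru3-H3 at the transition state the forecaster said 1.74 Å, which is 0.29 Å too short. Then take H1. O5-H1 is 1.38 Å in the transition structure, and N1-H1 stands at 1.15 Å in the transition state. The hydride still bridges metal and carbon at the transition state, nearer to carbon, while the proton is on the move. The angle Ru3-H3-C4 is 141° at the transition state, and the angle N1-H1-O5 is 164° at the saddle. O5-C4 comes to 1.34 Å in the transition state, and Ru3-N1 is 2.10 Å at the transition state. No bond lengths are given for the start and the end, as too few were checked. A stop on the way, at an ion pair in which only the hydride has moved, is not ruled out by this method, and it would mean a second saddle point. The remaining steps of the cycle were not computed.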